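`CC(C)(C)O[C:8]1=[CH:9][CH2:5][N:6]=[N:2][C@H:3]1C`

The bonds to be broken are C3-N2 and C5-N6, and the bonds that gain order are C3-C8, C9-C5 and N6-N2, in the reaction `CC(C)(C)O[C:8]1=[CH:9][CH2:5][N:6]=[N:2][C@H:3]1C>>CC(C)(C)O/[C:8](=[CH:3]\C)[CH:9]=[CH2:5].[N:2]#[N:6]`. The step drawn here, read from left to right, is a retro-Diels-Alder loss of dinitrogen from a 3,6-dihydropyridazine to a diene.

The reactant `C[C@@H:3]1[N:2]=[N:6][CH2:5][CH:9]=[C:8]1OC(C)(C)C` is a single ring of six atoms, four carbons and two adjacent nitrogens joined by a double bond. Walking round the ring, N2 is bonded to C3, C3 to C8, C8 to C9 by a double bond, C9 to C5, C5 to N6, and N6 back to N2. C3 carries one hydrogen and a methyl group and is drawn as a stereocentre. C5 is a methylene carbon with two hydrogens and no other substituent. C8 is an alkene carbon and carries a tert-butoxy group through its oxygen. C9, the other alkene carbon, carries one hydrogen. The two carbons that hold the nitrogens are therefore unlike as drawn: one bears a methyl group and stands next to the oxygen-bearing C8, while the other is a plain methylene group and stands next to C9.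

The step opens the ring at two places. C3-N2 breaks, and C5-N6 breaks. The two nitrogens leave as dinitrogen `[N:2]#[N:6]`, in which N6-N2 rises to a triple bond. In the carbon chain, C3-C8 rises to a double bond, C9-C5 rises to a double bond, and C8-C9 drops to a single bond. The double bond of the ring thus moves outward to two new positions, and each carbon pair concerned was already bonded in the reactant. What remains is the open chain `[CH2:5]=[CH:9]/[C:8](=[CH:3]/C)OC(C)(C)C`, with its four main carbons in the order C3, C8, C9, C5. The methyl group and one hydrogen stay on C3, and the tert-butoxy group stays on C8. C9 keeps its hydrogen, and C5 is now the methylene end of the chain. The C3-C8 double bond is drawn with a specified configuration.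

Counted from the minimum at the reactant end of the path, the energies are electronic, at B3LYP-D3(BJ)/def2-SVP in the gas phase; how far a bond has come is measured by the share made of its change in Wiberg bond order from end to end of the path. This step's barrier is 9.9 kcal/mol and its reaction energy -32.1 kcal/mol. The saddle point has C3-N2 at 1.87 Å (bond order 0.56) and C5-N6 at 1.80 Å (bond order 0.61). There the two breaking bonds have come 38% of their way on the mean; in its class, 274 steps computed alike, the median is 38% and eight of ten lie between 35% and 41%: this step lies inside that span. Of these steps the half with a reaction energy of -31.5 kcal/mol or under has its saddle points at a median of 38%, the other half at 39%: within a point of each other: in this class the two halves do not part; this step is of the more downhill half. Three classes computed alike, in the order of their median reaction energies, each with that median and with the median of how far the bonds have come at its saddle points: this step's own class, 274 steps: -31.5 kcal/mol, 38%; 66 steps of the kind a transfer of two hydrogens from formic acid to a carbonyl group, drawn as one step: -17.7 kcal/mol, 42%; 333 steps of the kind a cheletropic loss of carbon monoxide from a cyclic ketone to a diene: +28.4 kcal/mol, 58%. A next step of this step's class has 3 points to allow for around the class's median: eight of ten or more of its steps keep within that.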